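Bonds to make and break in `COC[C:4]1=[CH:6][O:7][C:8]1(C)C>>COC[C:4]([CH:6]=[O:7])=[C:8](C)C`: O7-C8 breaks, and no bond forms between atoms that start out unbonded. Around the ring, O7-C6 rises to a double bond, C4-C8 rises to a double bond, and C6-C4 drops to a single bond. The reactant is a four-membered ring holding one oxygen, with a methoxymethyl group on one ring carbon and two methyl groups on another. Opening that ring gives an open chain with an aldehyde end.

The step drawn here, read from left to right, is a four-electron ring opening of a 2H-oxete.

Note to self: the open questions here are about the word barrier. How high is the saddle point? Counted from where? Which number comes out at each level on the same geometries? And what happens to that number once the surrounding medium changes?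

What follows is electronic energy at ωB97M-V/def2-TZVP on geometries from B3LYP-D3(BJ)/def2-SVP in the gas phase, with each barrier counted from the reactant at its lowest located minimum, wherever nothing else is named. For this saddle point, the calculation gives a barrier of 27.6 kcal/mol above the reactant at its lowest located minimum, in electronic energy at ωB97M-V/def2-TZVP//B3LYP-D3(BJ)/def2-SVP in the gas phase.

Now the zero. One molecule goes in, so there are no separated partners and no complex to choose between. The path still has its own reactant end, and that minimum is a starting point in its own right. Computed from there, the step has a barrier of 27.6 kcal/mol above the minimum at the reactant end of the path, in electronic energy at ωB97M-V/def2-TZVP//B3LYP-D3(BJ)/def2-SVP in the gas phase.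

Next, keep the geometries and change the level. Across the four levels, the barrier in electronic energy above the reactant at its lowest located minimum in the gas phase, always with the saddle point and the minima on both sides as optimised at B3LYP-D3(BJ)/def2-SVP, comes to 23.6 kcal/mol at B3LYP-D3(BJ)/def2-SVP, 24.0 kcal/mol at B3LYP/6-31G(d), 30.0 kcal/mol at M06-2X/6-311+G(d,p) and 27.6 kcal/mol at ωB97M-V/def2-TZVP.

Take the geometry's own level as the reference for two comparisons. For the first pair, from B3LYP-D3(BJ)/def2-SVP to B3LYP/6-31G(d)//B3LYP-D3(BJ)/def2-SVP the barrier, counted from the reactant at its lowest located minimum, moves by 0.4 kcal/mol: the two values count as about the same; both barriers are in electronic energy in the gas phase. For the second pair, from B3LYP-D3(BJ)/def2-SVP to M06-2X/6-311+G(d,p)//B3LYP-D3(BJ)/def2-SVP the barrier, counted from the reactant at its lowest located minimum, rises by 6.4 kcal/mol; both barriers are in electronic energy in the gas phase.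

Last comes the surrounding medium, with the two continuum models run for each of two solvents. For one solvent, the models stand side by side: the barrier, counted from the reactant at its lowest located minimum, falls by 1.8 kcal/mol on the way from the gas phase into a conductor-like polarizable continuum model of acetonitrile, at B3LYP-D3(BJ)/def2-SVP, in electronic energy, and the barrier, counted from the reactant at its lowest located minimum, falls by 1.8 kcal/mol on the way from the gas phase into the SMD (solvation model based on density) continuum model of acetonitrile, at B3LYP-D3(BJ)/def2-SVP, in electronic energy. For the other solvent, the same pair appears: the barrier, counted from the reactant at its lowest located minimum, moves by 1.0 kcal/mol on the way from the gas phase into a conductor-like polarizable continuum model of toluene, at B3LYP-D3(BJ)/def2-SVP, in electronic energy: the two values count as about the same, and the barrier, counted from the reactant at its lowest located minimum, moves by 1.0 kcal/mol on the way from the gas phase into the SMD (solvation model based on density) continuum model of toluene, at B3LYP-D3(BJ)/def2-SVP, in electronic energy: the two values count as about the same.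

Where does the step lead? The path ends at the open-chain product `COCC(C=O)=C(C)C`.

The step has a reaction energy of -17.4 kcal/mol between the minima at the two ends of the path, in electronic energy at ωB97M-V/def2-TZVP//B3LYP-D3(BJ)/def2-SVP in the gas phase. The path also has a reaction energy of -22.3 kcal/mol between the minima at the two ends of the path, in electronic energy at B3LYP-D3(BJ)/def2-SVP in the gas phase.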